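The bonds to be broken in `CC[n:3]1[n:4][c:5](-c2cc(F)cc(F)c2)[o:7][c:8]1=O>>CC[N-:3][N+:4]#[C:5]c1cc(F)cc(F)c1.O=[C:8]=[O:7]` are C5-O7 and N3-C8. The step drawn here, read from left to right, is a loss of carbon dioxide from a 1,3,4-oxadiazol-2(3H)-one to a nitrile imine. On the product side, no new bond joins atoms that stand apart in the reactant: every bonded pair in the two products is already a bonded pair on the left. The reactant, `CC[n:3]1[n:4][c:5](-c2cc(F)cc(F)c2)[o:7][c:8]1=O`, is a neutral five-membered ring of two nitrogens, one oxygen and two carbons. Within that ring, N3 is bonded to N4 and to C8, and it carries an ethyl group through the methylene carbon of that group. N4 bears no substituent and is doubly bonded to C5. C5 is also bonded to O7 and carries a phenyl ring. C8 is bonded to O7 and to N3 and holds a carbonyl oxygen outside the ring. With C5-O7 and N3-C8 gone, the ring is open and two molecules stand on the right. One is carbon dioxide, `O=[C:8]=[O:7]`, in which C8 holds O7 and the former carbonyl oxygen, and C8-O7 rises to a double bond. The other is the open chain `CC[N-:3][N+:4]#[C:5]c1cc(F)cc(F)c1`, in which C5-N4 rises to a triple bond. In this chain, N4 carries a formal positive charge and the ethyl-bearing N3 a formal negative charge, and the molecule as a whole is neutral. The phenyl ring on C5 bears two fluorine atoms, both meta to the ring carbon bonded to C5. One set of geometries, optimised at B3LYP-D3(BJ)/def2-SVP, serves both levels; a reaction energy is the difference between the separate, relaxed molecules of the two sides; all energies are electronic energies in the gas phase. For this step the calculation gives a reaction energy of 51.7 kcal/mol at M06-2X/def2-TZVP and of 53.7 kcal/mol at ωB97M-V/def2-TZVP; the shift is +2.0 kcal/mol. Within the class, over 111 counted steps, the median shift is +2.5 kcal/mol, with eight of ten between +1.6 kcal/mol and +3.8 kcal/mol; among those counted, this step lies inside that span. For a further step in this class, add 2.5 kcal/mol to the value at M06-2X/def2-TZVP, and the result estimates that step's reaction energy at ωB97M-V/def2-TZVP, with a margin of 1.3 kcal/mol, that span's farthest reach from its median; what the margin covers is the shift's spread among the counted steps, not the error of either level. On this step: 51.7 kcal/mol plus 2.5 kcal/mol gives 54.2 kcal/mol; the value computed at ωB97M-V/def2-TZVP is 53.7 kcal/mol, 0.5 kcal/mol away, inside the margin.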